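This discussion concerns one step and one blind forecast of it. The forecaster could see the drawn structures, the bonds that change, the level of theory, the medium and what was being asked. It could see no number from the calculation, so every length, every energy and the character of the transition state had to be reasoned from the structures alone.

The reaction as drawn is `FC(F)(F)[C:3]#[N+:7][O-:2].COC(=O)[C:1](OC(C)=O)=[CH2:6]>>COC(=O)[C@@:1]1(OC(C)=O)[C:3](C(F)(F)F)=[N:7][O:2][CH2:6]1`.

The step drawn here, read from left to right, is a 1,3-dipolar cycloaddition of a nitrile oxide to an alkene.

Partner A is `[O-:2][N+:7]#[C:3]C(F)(F)F`, which bears O2, C3 and N7, and partner B is `[CH2:6]=[C:1](OC(C)=O)C(=O)OC`, which bears C1 and C6.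

In partner A, C3 carries the trifluoromethyl group. In partner B, C1 carries the acetoxy group and the ester group, and C6 is the methylene end. In the product C3 is bonded to C1 and O2 is bonded to C6, so a five-membered ring closes through C1, C3, N7, O2 and C6. C1-C6 drops to a single bond, and the triple bond C3-N7 becomes a double bond.

The forecaster reasoned that the trifluoromethyl group would make partner A strongly electron-poor and that the ester would make partner B electron-poor too. It reasoned that such a pair should give no strong push of charge in either direction. The forecaster argued that C1 would become quaternary with two oxygen-bearing substituents, and that the bond from C3 should therefore stay long. O2-C6 at the open methylene carbon was expected to be the shorter of the two forming bonds at the transition state. The forecaster judged that so strongly exothermic a step should pass through an early transition state. For the barrier the forecaster inferred a single figure from the substitution at C1 and from the missing match between the partners.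

The same questions can now be put to the calculation in turn. The saddle point has a single imaginary frequency of 432i cm-1. Of the stretching of the two forming bonds in the imaginary mode, C3-C1 makes up 55%, and of the stretching of the two forming bonds in the imaginary mode, O2-C6 makes up 45%. Along the path the bonds change in one stage.

The optimised structure at the saddle point has C3-C1 measuring 2.24 Å at the transition state. The forecast of 2.30 Å for C3-C1 came out 0.06 Å too long, which counts as a hit. At the oxygen end of partner A the calculation has O2-C6 measuring 2.21 Å. The forecast of 2.12 Å for O2-C6 came out 0.09 Å too short, which counts as a hit. The closed ring has C3-C1 measuring 1.52 Å at the product end of the path and O2-C6 measuring 1.45 Å.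

Distances alone leave open how much bonding exists at the saddle point, and for that the electronic structure is needed. The bond orders are of Wiberg's kind, in the IAO basis and the charges are IAO charges, at B3LYP-D3(BJ)/def2-SVP. Among the bonds already present in the partners, the optimised structure has a C3-N7 bond order of 2.07 at the transition state, a C1-C6 bond order of 1.53 and an O2-N7 bond order of 1.46. For the new bonds, the bond order of C3-C1 at the transition state, 0.28, and that of O2-C6, 0.28, are about the same. C3-C1 has covered 29% of the way to its product bond order at the transition state, and O2-C6 has covered 30% of the way to its product bond order. The two forming bonds have made 29% of their change in bond order on average. As to where the saddle point lies on the path, the blind forecast that the transition state would be early holds: this is an early transition state.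

The charges give a further view of the same structure. Partner A has taken up 0.03 e of charge at the transition state, and partner B has given up 0.03 e of charge at the transition state. The carbon C3 starts with a charge of -0.10 e on C3 at the reactant end of the path and arrives at a charge of -0.05 e on C3 at the transition state. The oxygen O2 starts with a charge of -0.29 e on O2 at the reactant end of the path and arrives at a charge of -0.24 e on O2 at the transition state.

Turning to energies, the level is ωB97M-V/def2-TZVP//B3LYP-D3(BJ)/def2-SVP in the gas phase and the energies are given in electronic energy, unless something else is named; a barrier is counted from the separated molecules. The separate partners offer two pairings of frontier orbitals. Partner A has the HOMO of partner A at -8.3 eV at B3LYP-D3(BJ)/def2-SVP and the LUMO of partner A at -1.1 eV at B3LYP-D3(BJ)/def2-SVP. Partner B has the HOMO of partner B at -7.5 eV at B3LYP-D3(BJ)/def2-SVP and the LUMO of partner B at -1.4 eV at B3LYP-D3(BJ)/def2-SVP. The gap from the HOMO of partner A to the LUMO of partner B at B3LYP-D3(BJ)/def2-SVP, 6.9 eV, is larger than the gap from the HOMO of partner B to the LUMO of partner A at B3LYP-D3(BJ)/def2-SVP, 6.5 eV.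

The climb can be split into what each partner pays to reach its saddle-point shape and what the two regain from each other. The 20.8 kcal/mol of electronic energy to distort partner A, the 8.2 kcal/mol of electronic energy to distort partner B and the electronic interaction energy of -21.1 kcal/mol between them add up to the barrier of 7.9 kcal/mol in electronic energy above the separated molecules at B3LYP-D3(BJ)/def2-SVP in the gas phase. Over the whole step the calculation arrives at a reaction energy of -53.3 kcal/mol in electronic energy between the separate, relaxed molecules of the two sides at ωB97M-V/def2-TZVP//B3LYP-D3(BJ)/def2-SVP in the gas phase.

What remains is the height of the climb itself. The barrier in electronic energy above the separated molecules in the gas phase, always with the saddle point and the minima on both sides as optimised at B3LYP-D3(BJ)/def2-SVP, comes to 7.9 kcal/mol at B3LYP-D3(BJ)/def2-SVP, 6.1 kcal/mol at B3LYP-D3(BJ)/6-31G(d), 16.7 kcal/mol at M06-2X/def2-TZVP, 12.8 kcal/mol at PBE0-D3(BJ)/def2-TZVP and 13.7 kcal/mol at ωB97M-V/def2-TZVP. The blind forecast of 17.0 kcal/mol for the barrier in electronic energy above the separated molecules at ωB97M-V/def2-TZVP//B3LYP-D3(BJ)/def2-SVP in the gas phase came out 3.3 kcal/mol too high.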